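`N[CH:4]([NH:5][NH2:8])[CH3:9]`

Start at C4 in `N[CH:4]([NH:5][NH2:8])[CH3:9]>>[H]/[N:8]=[NH+:5]/[CH-:4]N.[CH4:9]`: what does it carry? It carries an amino group, one hydrogen, the methyl carbon C9 and the nitrogen N5. Sorted by what happens to the bonds, this step stands with steps that start from one molecule, from a public data set, recomputed alike, in which likewise a carbon-hydrogen bond forms, a carbon-carbon bond breaks, a hydrogen-nitrogen bond breaks and a nitrogen-nitrogen single bond becomes a double bond. For the class it counts which bonds change and which of them share an atom, nothing else in the molecule; no member has more than 10 non-hydrogen atoms.

You are looking at one small open-chain molecule with no ring in it. Follow the chain outward from C4 and you meet N5, which bears one hydrogen, and then N8, which ends the chain and bears two hydrogens, H8 among them. What about C9? It bears three hydrogens of its own, and C4 is its only heavy neighbour. Now read the changes. C4-C9 breaks, and N8-H8 breaks as well. Where does H8 end up? It ends up on C9: C9-H8 forms, and that new bond completes methane, `C`. The other product is `[H]/[N:8]=[NH+:5]/[CH-:4]N`. What is new in it? N5 and N8 now share a double bond, and N8 bears a single hydrogen. N5 carries a formal positive charge, while C4 has a formal negative charge and bears no carbon neighbour.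

On geometries from B3LYP-D3(BJ)/def2-SVP throughout: electronic energies in the gas phase, with barriers from the minimum at the reactant end of the path. 59.0 kcal/mol at B3LYP-D3(BJ)/def2-SVP, 66.6 kcal/mol at ωB97M-V/def2-TZVP: this step's barrier moves by +7.6 kcal/mol between the two. Of its class 57 steps are computed alike: for them that move has a median of +7.3 kcal/mol, and eight of ten lie between +5.9 kcal/mol and +8.8 kcal/mol: this step lies inside that span. The barrier at B3LYP-D3(BJ)/def2-SVP with the class's median added came within 1.5 kcal/mol of the barrier at ωB97M-V/def2-TZVP in eight of ten or more of these steps: allow for as much on a next step of the class. Two distances for this step: 7.6 kcal/mol between its barriers at B3LYP-D3(BJ)/def2-SVP and at ωB97M-V/def2-TZVP as they stand, 0.3 kcal/mol once the median is added (66.3 kcal/mol): the latter is within the allowance. The 57 steps counted include this step.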